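`C[S@:7]([CH2:6][C:8](C=O)=[CH2:5])=[O:9]>>C[S:7][O:9][CH2:5][C:8](C=O)=[CH2:6]`

`CCC(=O)[C:8](=[CH2:5])[CH2:6][S@@:7](C)=[O:9]>>CCC(=O)[C:8]([CH2:5][O:9][S:7]C)=[CH2:6]`

Read from left to right, both reactions drawn here are of one class: each is a [2,3]-sigmatropic rearrangement of an allylic sulfoxide or selenoxide (the Mislow-Evans type).

The single change between the two structures is the group on C8: a formyl group in the formyl member, a propanoyl group in the propanoyl member. The formyl group has a hydrogen on its carbonyl carbon, and the propanoyl group has an ethyl chain in that place. The rest of the drawing is the same in both. Sulfur S7 carries a methyl group and the oxygen O9, and it is attached to the methylene carbon C6. C6 is bonded to C8, and C8 is double-bonded to the terminal methylene carbon C5. In both reactions C5-O9 forms and C6-S7 breaks. C5-C8 drops to a single bond, C8-C6 rises to a double bond, and S7-O9 drops to a single bond. At the transition state the reacting atoms form a ring of five atoms. C8 gains no new neighbour and loses none, and it stands directly between C5 and C6, the two carbons where a bond forms and a bond breaks. The changed group hangs from C8, outside the ring. Each product has the methyl-bearing sulfur S7 singly bonded to O9, O9 bonded to C5, and a terminal double bond from C8 to C6, with the group on C8 as before.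

The zero of both barriers is the reactant at its lowest located minimum; no lower barrier is named where the two lie within 1.0 kcal/mol; both kinds of energy are computed on one set of geometries, optimised at B3LYP-D3(BJ)/def2-SVP, with the harmonic frequencies from there; the barriers are given at B3LYP-D3(BJ)/def2-SVP, in the gas phase, all of them; 298.15 K and 1 atm, ideal gas, are the conditions of the free energies. For the formyl member the barrier in electronic energy is 13.2 kcal/mol, for the propanoyl member it is 15.2 kcal/mol; the gap is 2.0 kcal/mol, and the lower barrier is the formyl member's. In free energy the barrier is 12.9 kcal/mol for the formyl member and 14.7 kcal/mol for the propanoyl member; between the two lies a gap of 1.8 kcal/mol, the formyl member being the lower. The formyl member's barrier moves by -0.3 kcal/mol from electronic energy to free energy, the propanoyl member's by -0.5 kcal/mol; taken as the propanoyl member's barrier less the formyl member's, the gap is +2.0 kcal/mol in electronic energy and +1.8 kcal/mol in free energy, a move of 0.2 kcal/mol. Over 156 counted pairs, made of 125 reactions of this class, a barrier's move has a median size of 0.3 kcal/mol, a gap's move one of 0.4 kcal/mol, and eight of ten gaps move by no more than 0.9 kcal/mol; 86 of the pairs have a gap that is called in electronic energy: in free energy the order is kept in 76 of these, turned round in none and too close to call in 10; this pair is among those counted. When a further pair of the class is taken up, what the gap is in electronic energy serves as the estimate in free energy, and eight of ten stay within 0.9 kcal/mol of that; a barrier by itself moves by 0.3 kcal/mol in the median, no further than a gap (0.4 kcal/mol); these numbers are on the change of the kind of energy alone, not on how true the harmonic treatment is. For this pair the gap's move is 0.2 kcal/mol: within the 0.9 kcal/mol that covers eight cases of ten; the pair's order holds: the formyl member has the lower barrier in electronic energy and in free energy.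

How often such an estimate holds was counted on some computed cases of the class; for further cases it may hold less often.

The def2-SVP basis is too small for the bonds of oxidised sulfur. B3LYP-D3(BJ)/def2-SVP puts the electronic barriers too low: on the same geometries ωB97M-V/def2-TZVP gives 24.2 kcal/mol for the formyl member and 26.3 kcal/mol for the propanoyl member.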